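`Fc1cc(F)cc([C@H:8]2[CH:3]=[CH:6][S:5]2)c1>>Fc1cc(F)cc(/[CH:8]=[CH:3]/[CH:6]=[S:5])c1`

`Fc1ccc([C@H:8]2[CH:3]=[CH:6][S:5]2)cc1>>Fc1ccc(/[CH:8]=[CH:3]/[CH:6]=[S:5])cc1`

Read from left to right, both reactions drawn here are of one class: each is a four-electron ring opening of a 2H-thiete.

In the 3,5-difluorophenyl member and the 4-fluorophenyl member alike, the reactant holds a four-membered ring of one sulfur and three carbon atoms. Within that ring, S5 is bonded to C6 and C8, C3 is bonded to C6 and C8, and C6-C3 is drawn as the double bond. C3 and C6 each bear one hydrogen, while C8 bears one hydrogen and an aryl group. The one bond that breaks in both reactions is S5-C8, and the ring opens there. C3-C8 rises to a double bond, C6-C3 drops to a single bond, and S5-C6 rises to a double bond. The group that differs is the aryl group, which stands directly on C8, one end of the bond that breaks. In the 3,5-difluorophenyl member its phenyl ring carries two fluorine atoms, both meta to the ring carbon attached to C8. In the 4-fluorophenyl member it carries one fluorine atom, para to that carbon. The phenyl ring separates every fluorine atom from the reacting atoms. Each product is an open chain that runs from the aryl group through C8, C3 and C6 to S5, a terminal thiocarbonyl sulfur.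

Both kinds of energy rest on the geometries computed at B3LYP-D3(BJ)/def2-SVP, and the harmonic frequencies are computed there too; the zero of both barriers is the reactant at its lowest located minimum; two barriers that lie 1.0 kcal/mol or less apart count as too close to call; the level and the medium stay the same throughout: B3LYP-D3(BJ)/def2-SVP, in the gas phase; the free energies are for 298.15 K, each molecule taken as an ideal gas at 1 atm. In electronic energy the calculation gives 15.7 kcal/mol for the 3,5-difluorophenyl member and 14.0 kcal/mol for the 4-fluorophenyl member: the 4-fluorophenyl member has the lower barrier, by 1.7 kcal/mol. The barriers in free energy are 15.1 kcal/mol for the 3,5-difluorophenyl member and 13.5 kcal/mol for the 4-fluorophenyl member; the gap is 1.6 kcal/mol, and the lower barrier is the 4-fluorophenyl member's. The 3,5-difluorophenyl member's barrier moves by -0.6 kcal/mol from electronic energy to free energy, the 4-fluorophenyl member's by -0.5 kcal/mol; the gap between the two, counted as the 4-fluorophenyl member's barrier less the 3,5-difluorophenyl member's, changes from -1.7 kcal/mol to -1.6 kcal/mol, by 0.1 kcal/mol. Across 114 counted pairs of 91 reactions in this class, a barrier's move has a median size of 1.2 kcal/mol, a gap's move one of 0.2 kcal/mol, and eight of ten gaps move by no more than 0.5 kcal/mol; 72 of the pairs have a gap that is called in electronic energy: in free energy the order is kept in 69 of these, turned round in none and too close to call in 3; this pair is one of those counted. With a further pair of the class in view, take the gap in electronic energy as the estimate of the gap in free energy, usually to within 0.5 kcal/mol; the barriers themselves move at least twice as far: 1.2 kcal/mol in the median against 0.2 kcal/mol; what is counted is what the change of the kind of energy does to a pair's gap, not the error of the harmonic treatment. This pair's own move of the gap, 0.1 kcal/mol, lies within the 0.5 kcal/mol that covers eight cases of ten; and the order stands: the lower barrier is the 4-fluorophenyl member's in electronic energy and in free energy.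

How often such an estimate holds was counted on some computed cases of the class; for further cases it may hold less often.

Outside that comparison, on the same geometries, the more reliable ωB97M-V/def2-TZVP gives electronic barriers of 23.4 kcal/mol for the 3,5-difluorophenyl member and 21.6 kcal/mol for the 4-fluorophenyl member.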